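`COC(OC)[CH2:1][C:6]Cl`

Look at one group and nothing else, the group on C1. In `COC([CH2:1][C:6]Cl)OC` C1 carries a dimethoxymethyl group, and in `FC(F)(F)O[CH2:1][C:6][Cl:2]` it carries a trifluoromethoxy group. Everything else is alike: C1 carries two hydrogens and is joined to C6, and C6 bears the chlorine.

Here is the dimethoxymethyl member as a reaction: `COC(OC)[CH2:1][C:6]Cl>>COC(OC)/[CH:1]=[CH:6]\Cl`. And here is the trifluoromethoxy member: `FC(F)(F)O[CH2:1][C:6][Cl:2]>>FC(F)(F)O/[CH:1]=[CH:6]\[Cl:2]`. Follow H1 in both. It leaves C1 and lands on C6: H1-C1 breaks, H1-C6 forms, and C1-C6 rises to a double bond.

Where does the change sit? Directly on C1, an atom that loses a bond. That leaves you with open questions. What does the swap of groups do to the barrier? What happens at C1 in the transition state? How far have the two bonds to H1 come, and where does each step end?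

Energies come in now, and you need their convention: unless the sentence names something else, read every energy as electronic energy at ωB97M-V/def2-TZVP on geometries from B3LYP-D3(BJ)/def2-SVP in the gas phase and every barrier as measured from the reactant at its lowest located minimum. In the calculation, going from the dimethoxymethyl member to the trifluoromethoxy member lowers the barrier in electronic energy above the reactant at its lowest located minimum at ωB97M-V/def2-TZVP//B3LYP-D3(BJ)/def2-SVP in the gas phase by 2.3 kcal/mol, from 11.5 kcal/mol to 9.2 kcal/mol.

Now look at the two transition states, with a second convention in hand: the charges are IAO charges and the bond orders are of Wiberg's kind, in the IAO basis, at B3LYP-D3(BJ)/def2-SVP. Start at C1, where the group sits. What charge does that atom carry? The charge on C1 at the transition state of the trifluoromethoxy member, 0.01 e, is more positive than that at the transition state of the dimethoxymethyl member, -0.15 e.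

Next come H1-C1, the bond on that same atom, and then its partner H1-C6. How far have they come? The mean share of their change in bond order that the two forming and breaking bonds have made at the transition state of the trifluoromethoxy member, 40%, is smaller than that at the transition state of the dimethoxymethyl member, 46%. And which of the two is further along in the trifluoromethoxy member? At the transition state of the trifluoromethoxy member, H1-C1 and H1-C6 are about equally far along. Where does each transition state sit on the path? The transition state of the dimethoxymethyl member is central, and the transition state of the trifluoromethoxy member is early.

What of the other reacting atoms? The two members are about the same in the charge on H1, the charge on C6 and the synchronicity, all at the transition state.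

Where does each step end? The reaction energy in electronic energy between the reactant and the product, each at its lowest located minimum at ωB97M-V/def2-TZVP//B3LYP-D3(BJ)/def2-SVP in the gas phase for the dimethoxymethyl member, -57.4 kcal/mol, and that for the trifluoromethoxy member, -56.7 kcal/mol, are about the same.

Now set a second pair of barriers beside the first and see for yourself how far the effect hangs on the method: the barrier in electronic energy above the reactant at its lowest located minimum at B3LYP-D3(BJ)/def2-SVP in the gas phase for the trifluoromethoxy member, 9.3 kcal/mol, is lower than that for the dimethoxymethyl member, 11.8 kcal/mol.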